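`CC(C)[C@H]1[C@H]([N+](=O)[O-])[C@@H:9]2[CH:8]=[N:1][C@@:4]1(C)[N:2]=[N:7]2`

Start with what sits on the reacting carbons. C4 carries a methyl group and is bonded to N1, to N2 and to the ring carbon bearing the isopropyl group. C9 carries a hydrogen and is bonded to N7, to C8 and to the ring carbon bearing the nitro group. N2 and N7 form the azo bridge between C4 and C9, and C8 and N1 form the imine bridge on the other side. The step as drawn is `CC(C)[C@H]1[C@H]([N+](=O)[O-])[C@@H:9]2[CH:8]=[N:1][C@@:4]1(C)[N:2]=[N:7]2>>CC(C)[C@H]1[C@H]([N+](=O)[O-])[CH:9]=[CH:8][N:1]=[C:4]1C.[N:7]#[N:2]`. As drawn, from left to right, this step is a retro-Diels-Alder loss of dinitrogen from the bicyclic adduct of an azine and an alkene. C4-N2 and N7-C9 break, dinitrogen leaves, and a six-membered ring remains, with the methyl group still on C4.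

The forecaster reasoned that the azo bridge was an excellent leaving fragment. It reasoned that the triple bond would form as C4-N2 and N7-C9 lengthened. The forecaster expected the cage to begin opening at once. It concluded that the extrusion should be easy. The forecaster expected a strongly negative reaction energy as well. It reasoned that the dinitrogen triple bond was exceptionally strong and that two weak carbon-nitrogen single bonds would be lost. It reasoned that the loss of the cage and a new conjugated ring would add to this.

Now for the energies: unless something else is named, an energy here is an electronic energy at ωB97M-V/def2-TZVP on geometries from B3LYP-D3(BJ)/def2-SVP in the gas phase, and a barrier is counted from the reactant at its lowest located minimum. For the saddle point between the two sides, the calculation finds a 9.9 kcal/mol barrier in electronic energy above the reactant at its lowest located minimum at ωB97M-V/def2-TZVP//B3LYP-D3(BJ)/def2-SVP in the gas phase. The blind forecast of 18.0 kcal/mol for the barrier in electronic energy above the reactant at its lowest located minimum at ωB97M-V/def2-TZVP//B3LYP-D3(BJ)/def2-SVP in the gas phase lies 8.1 kcal/mol over the calculated value.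

Start the count at the foot of the path itself and the climb comes out as a 9.9 kcal/mol barrier in electronic energy above the minimum at the reactant end of the path at ωB97M-V/def2-TZVP//B3LYP-D3(BJ)/def2-SVP in the gas phase.

The method can be changed while the structures stay put. Keeping the structures of the saddle point and of the minima on both sides as B3LYP-D3(BJ)/def2-SVP gave them, the barrier in electronic energy above the reactant at its lowest located minimum in the gas phase is 6.7 kcal/mol at B3LYP-D3(BJ)/def2-SVP, 8.7 kcal/mol at M06-2X/6-311+G(d,p), 8.5 kcal/mol at M06-2X/def2-TZVP, 11.3 kcal/mol at ωB97X-D/def2-SVP and 9.9 kcal/mol at ωB97M-V/def2-TZVP. Each of these can be read as a shift against the method that built the geometries. Set against B3LYP-D3(BJ)/def2-SVP, M06-2X/6-311+G(d,p)//B3LYP-D3(BJ)/def2-SVP raises the barrier, counted from the reactant at its lowest located minimum, by 2.0 kcal/mol, both in electronic energy in the gas phase. In the same way, set against B3LYP-D3(BJ)/def2-SVP, M06-2X/def2-TZVP//B3LYP-D3(BJ)/def2-SVP raises the barrier, counted from the reactant at its lowest located minimum, by 1.8 kcal/mol, both in electronic energy in the gas phase. Then, set against B3LYP-D3(BJ)/def2-SVP, ωB97X-D/def2-SVP//B3LYP-D3(BJ)/def2-SVP raises the barrier, counted from the reactant at its lowest located minimum, by 4.6 kcal/mol, both in electronic energy in the gas phase.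

Solvent comes in next, with two continuum treatments for each of two media. Going from the gas phase to a conductor-like polarizable continuum model of acetonitrile at B3LYP-D3(BJ)/def2-SVP, in electronic energy, raises the barrier, counted from the reactant at its lowest located minimum, by 1.7 kcal/mol. Alongside it, going from the gas phase to the SMD (solvation model based on density) continuum model of acetonitrile at B3LYP-D3(BJ)/def2-SVP, in electronic energy, raises the barrier, counted from the reactant at its lowest located minimum, by 2.1 kcal/mol. For the other medium, going from the gas phase to a conductor-like polarizable continuum model of toluene at B3LYP-D3(BJ)/def2-SVP, in electronic energy, moves the barrier, counted from the reactant at its lowest located minimum, by 0.9 kcal/mol, which counts as about the same. Likewise, going from the gas phase to the SMD (solvation model based on density) continuum model of toluene at B3LYP-D3(BJ)/def2-SVP, in electronic energy, moves the barrier, counted from the reactant at its lowest located minimum, by 0.9 kcal/mol, which counts as about the same.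

That leaves where the step ends. The path shows a -36.6 kcal/mol reaction energy in electronic energy between the minima at the two ends of the path at ωB97M-V/def2-TZVP//B3LYP-D3(BJ)/def2-SVP in the gas phase. The geometry's own method gives a -34.9 kcal/mol reaction energy in electronic energy between the minima at the two ends of the path at B3LYP-D3(BJ)/def2-SVP in the gas phase. The separated products reach a -36.2 kcal/mol reaction energy in electronic energy between the separate, relaxed molecules of the two sides at ωB97M-V/def2-TZVP//B3LYP-D3(BJ)/def2-SVP in the gas phase. Concerning this end of the step, the blind forecast of -52.0 kcal/mol for the reaction energy in electronic energy between the separate, relaxed molecules of the two sides at ωB97M-V/def2-TZVP//B3LYP-D3(BJ)/def2-SVP in the gas phase lies 15.8 kcal/mol under the calculated value.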